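The drawn reaction `CN(C)[C:2](=[S:3])[O:1][CH2:7]/[CH:6]=[CH:9]/c1ccncc1>>CN(C)[C:2]([S:3][C@H:9](c1ccncc1)[CH:6]=[CH2:7])=[O:1]` carries a dimethylamino group on C2 and a pyridine ring on C9, attached there through the ring carbon opposite the ring nitrogen. On the left, C2 also holds S3 by a double bond and O1 by a single bond. O1 leads on to the methylene carbon C7, and C6 links C7 to C9, with C6-C9 drawn as a double bond. As drawn, from left to right, this step is a [3,3] rearrangement of an O-allylic thiono compound to the S-allylic thiolo compound, drawn as one step.

Read from the two structures, S3-C9 forms and O1-C7 breaks. C2-O1 and C7-C6 rise to double bonds, while S3-C2 and C6-C9 drop to single bonds. Several questions remain open at this stage. How stretched are the two bonds at the saddle point? Which of them has come further? Which of the two heteroatoms takes up electrons on the way? And how high is the climb?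

The ends of the path provide the reference, with O1-C7 measuring 1.44 Å at the reactant end of the path and S3-C9 measuring 1.86 Å at the product end of the path. The six atoms of the reacting ring lie as a chair at the saddle point. The optimised structure there has lengths of 2.62 Å for S3-C9 and 1.93 Å for O1-C7 at the transition state.

For the progress of each bond, the charges are IAO charges and the bond orders are of Wiberg's kind, in the IAO basis. In the calculation, O1-C7 has made 56% of its change in bond order at the transition state, and S3-C9 has made 29% of its change in bond order. On the sequence of events, along the path S3-C9 lags behind O1-C7. The saddle point is central, and the path has a single stage.

The heteroatoms can now be compared at two points. The oxygen appears as O1 with a charge of -0.33 e at the reactant end of the path, against O1 with a charge of -0.44 e at the transition state. The sulfur appears as S3 with a charge of -0.31 e at the reactant end of the path, against S3 with a charge of -0.24 e at the transition state.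

That leaves the energy of the step. Unless the sentence names something else, read every energy as electronic energy at B3LYP-D3(BJ)/def2-SVP in the gas phase and every barrier as measured from the reactant at its lowest located minimum. The calculation gives a 27.2 kcal/mol barrier in electronic energy above the reactant at its lowest located minimum at B3LYP-D3(BJ)/def2-SVP in the gas phase. The step ends with a -7.1 kcal/mol reaction energy in electronic energy between the reactant and the product, each at its lowest located minimum at B3LYP-D3(BJ)/def2-SVP in the gas phase.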